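The bonds to make and break in `c1coc([C:13]2=[CH:8][CH2:10][CH2:4][CH:12]=[CH:3]2)c1.[CH2:5]=[CH2:11]>>c1coc(-[c:13]2[cH:3][cH:12][cH:4][cH:10][cH:8]2)c1.[CH3:5][CH3:11]`: H10-C5 and H4-C11 have to form, H10-C10 and C4-H4 have to break. The step drawn here, read from left to right, is a transfer of two hydrogens from a dihydroarene to an alkene, drawn as one step. Start with the dihydroarene, `[CH:12]1=[CH:3][C:13](c2ccco2)=[CH:8][CH2:10][CH2:4]1`. It is a six-membered carbon ring whose atoms run C13, C8, C10, C4, C12, C3 and back to C13. The double bonds as drawn are C13-C8 and C12-C3. C10 and C4 are the two saturated ring carbons; they are neighbours, and each is a methylene. C10 carries H10 and one unnamed hydrogen, C4 carries H4 and one unnamed hydrogen, and those unnamed hydrogens stay put. C13 bears the ring's one substituent, a furan, attached through the furan carbon next to its oxygen. No furan atom is labelled, and no furan bond changes as drawn. The partner, `[CH2:5]=[CH2:11]`, is ethene: C5 and C11 joined by a double bond, two hydrogens on each, no substituent. H10 leaves C10 for C5, and H4 leaves C4 for C11, so two hydrogens from neighbouring ring carbons end up on the two ends of one double bond. C5-C11 drops to a single bond. In the ring, C13-C8 and C12-C3 lose their drawn double-bond character, and C10-C4, C10-C8, C4-C12 and C3-C13 gain double-bond character. New in the products: a benzene ring, `[cH:4]1[cH:12][cH:3][c:13](-c2ccco2)[cH:8][cH:10]1`, with the furan on C13 and one hydrogen on each of the five other ring carbons, and ethane, `[CH3:5][CH3:11]`, with three hydrogens on each of C5 and C11. Geometries from B3LYP-D3(BJ)/def2-SVP; on them electronic energies in the gas phase, barriers from the separated molecules. The barrier of this step: 22.9 kcal/mol at B3LYP-D3(BJ)/def2-SVP; 27.0 kcal/mol at B3LYP-D3(BJ)/def2-TZVP; the move, +4.1 kcal/mol. Among the 33 steps of its class computed alike the median move is +4.1 kcal/mol; between +3.4 kcal/mol and +4.9 kcal/mol lie eight of ten: this step lies inside that span. A next step of this class computed alike: its barrier at B3LYP-D3(BJ)/def2-SVP plus the class's median, give or take 0.8 kcal/mol, is what to expect at B3LYP-D3(BJ)/def2-TZVP: it held in eight of ten or more of these steps. For this step the sum is 27.0 kcal/mol and the barrier at B3LYP-D3(BJ)/def2-TZVP 27.0 kcal/mol: 0.0 kcal/mol apart, within the allowance; taken as it is, the barrier at B3LYP-D3(BJ)/def2-SVP misses that at B3LYP-D3(BJ)/def2-TZVP by 4.1 kcal/mol; this step is one of the 33 steps counted. This step's barrier is better taken from ωB97M-V/def2-TZVP, which on the same geometries gives 34.2 kcal/mol.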